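What does exchanging one group on the aldehyde do to the ring-forming step between a diene and that aldehyde?

The single change is on the aldehyde: `O=CCc1ccco1` carries a 2-furyl group where `COC(=O)OCC=O` carries a methoxycarbonyloxy group, and the diene `C=C/C=C/SC` serves in both members. The reaction of the 2-furyl member is drawn as `CS/[CH:2]=[CH:4]/[CH:9]=[CH2:6].c1coc(C[CH:7]=[O:8])c1>>CS[C@H:2]1[CH:4]=[CH:9][CH2:6][C@@H:7](Cc2ccco2)[O:8]1`. C6-C7 and C2-O8 form, C7-O8, C2-C4 and C6-C9 drop to single bonds, and C9-C4 rises to a double bond. C7 and O8 are the carbon and oxygen of the aldehyde, and C6 and C2 are the two ends of the diene, so a ring of six atoms closes. The varied group stands not on a reacting atom but on a neighbour of one: a methylene carbon lies between it and C7.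

How high is the barrier in each member? Does either new bond come further in one member than in the other? What charge does the aldehyde oxygen carry at each transition state?

The level is ωB97M-V/def2-TZVP//B3LYP-D3(BJ)/def2-SVP in the gas phase, the energies are given in electronic energy and a barrier is counted from the separated molecules, unless something else is named. For the barrier, going from the 2-furyl member to the methoxycarbonyloxy member raises the barrier in electronic energy above the separated molecules at ωB97M-V/def2-TZVP//B3LYP-D3(BJ)/def2-SVP in the gas phase by 1.2 kcal/mol, from 17.6 kcal/mol to 18.8 kcal/mol.

Now the transition states. In each, the reacting atoms form a ring of six atoms, endo. The charges are IAO charges and the bond orders are of Wiberg's kind, in the IAO basis, at B3LYP-D3(BJ)/def2-SVP. As for the position on the path, the transition state is early in both members.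

C7 bears the methylene that carries the varied group. The bond to take up now is C6-C7, then C2-O8. Which of the two has come further in each member? C6-C7 is further along than C2-O8 at the transition state of the 2-furyl member, and C6-C7 is further along than C2-O8 at the transition state of the methoxycarbonyloxy member. Set side by side, the two members are about the same in the share of its change in bond order that C6-C7 has made, the share of its change in bond order that C2-O8 has made, the charge on C6, the charge on C2 and the charge on C7, all at the transition state.

The aldehyde oxygen remains to be compared, and the calculation finds that the charge on O8 at the transition state of the 2-furyl member, -0.54 e, is more negative than that at the transition state of the methoxycarbonyloxy member, -0.51 e.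

Both products hold a ring of six atoms with O8 in it. Where does the step end in each member? The reaction energy in electronic energy between the separate, relaxed molecules of the two sides at ωB97M-V/def2-TZVP//B3LYP-D3(BJ)/def2-SVP in the gas phase for the 2-furyl member, -29.0 kcal/mol, and that for the methoxycarbonyloxy member, -29.9 kcal/mol, are about the same.

Last comes the other pair of barriers: the barrier in electronic energy above the separated molecules at B3LYP-D3(BJ)/def2-SVP in the gas phase for the 2-furyl member, 11.2 kcal/mol, and that for the methoxycarbonyloxy member, 10.9 kcal/mol, are about the same.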